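How far does the barrier of this step depend on the kind of calculation behind it, and what do I allow for on a next step of the same class?

Let us start at the drawing and at the groups on the reacting atoms: `C/[N:8]=[C:2](\c1ccc(F)cc1)[O:6][c:9]1ccccc1>>C[N:8]([C:2](c1ccc(F)cc1)=[O:6])[c:9]1ccccc1`. As drawn, from left to right, this step is a Chapman rearrangement.

The reactant is an imidate, and we can read it along its chain. N8 carries a methyl group and is tied to C2 by a double bond. C2 bears a para-fluorophenyl ring, and its remaining partner is O6, joined by a single bond. O6 links C2 to C9, a ring carbon of a phenyl ring with no substituent. Both ring carbons next to C9 carry hydrogen. The fluorine stands on the other ring, the one attached to C2, opposite the point of attachment.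

N8 has no bond to C9 in the reactant. The two atoms are linked through C2 and O6, so N8, C2, O6 and C9 make an open chain of four atoms, and every bond that changes lies among these four.

C9-O6 breaks. C9-N8 forms, a new bond that puts the phenyl ring on N8. O6-C2 rises to a double bond, and C2-N8 drops to a single bond. The methyl group and the para-fluorophenyl ring keep their places on N8 and C2.

The product is an amide: O6 is now a carbonyl oxygen on C2, and N8 bears three carbon groups, the methyl group, the phenyl ring and C2.

Geometries from B3LYP-D3(BJ)/def2-SVP; on them electronic energies in the gas phase, barriers from the reactant at its lowest located minimum.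

This step's barrier reads 39.4 kcal/mol at B3LYP-D3(BJ)/def2-SVP and 39.4 kcal/mol at B3LYP-D3(BJ)/def2-TZVP, a move by 0.0 kcal/mol.

In its class, 102 steps computed alike, the same change comes to -0.5 kcal/mol in the median and to between -1.8 kcal/mol and +0.1 kcal/mol in eight of ten: this step lies inside that span.

Between B3LYP-D3(BJ)/def2-SVP and B3LYP-D3(BJ)/def2-TZVP the class's median move is small, -0.5 kcal/mol: on a next step of this class computed alike it is the allowance that counts: 1.3 kcal/mol around the barrier at B3LYP-D3(BJ)/def2-SVP with the median added, as in eight of ten or more of these steps.

Held against this step: the sum, 38.9 kcal/mol, lies 0.5 kcal/mol from the barrier at B3LYP-D3(BJ)/def2-TZVP, 39.4 kcal/mol: inside the allowance.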